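The bonds to make and break carry their labels in `C[C@@:6](O)([O:7]O)[CH2:3][OH:4]>>C[C:6](O)([OH:4])[CH2:3][O:7]O`: C6-O4 and C3-O7 form, C6-O7 and C3-O4 break. Two carbon-oxygen bonds form and two carbon-oxygen bonds break: this pattern the step shares with the other members of its class, steps that start from one molecule, all from two public data sets, all recomputed at one level. Membership goes by the changing bonds and by which of them share an atom, not by what else the molecule bears; the largest member has 9 non-hydrogen atoms.

The reactant is an open chain of three carbons. The middle carbon, C6, is a stereocentre as drawn and bears four different groups: a methyl group, a hydroxyl group, a hydroperoxy group attached through O7, and the methylene carbon C3. C3 carries the hydroxyl oxygen O4 and two hydrogens. O7 is joined to a second oxygen, and that oxygen ends in a hydrogen. O7 and O4 stand on neighbouring carbons, C6 and C3, which are bonded directly to each other. Neither drawn structure holds a ring or a formal charge, and reactant and product are isomers. At the saddle point the reacting atoms C3, O4, C6 and O7 form a ring of four atoms. In the product, C6 bears two hydroxyl groups, one of them through the new bond to O4, along with its methyl group and C3, and is achiral as drawn; C3 bears the hydroperoxy group through the new bond to O7.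

Both barriers count from the minimum at the reactant end of the path, at B3LYP-D3(BJ)/def2-SVP in the gas phase, with geometries and harmonic frequencies of that level; in this class one molecule passes through the saddle point. To the electronic barrier is added the change in zero-point energy, the energy that a molecule's vibrations keep even at absolute zero. For this step the calculation gives 76.4 kcal/mol in electronic energy and 73.3 kcal/mol with zero-point energy: its correction is -3.1 kcal/mol. In the 127 steps counted for this class the median correction is -3.4 kcal/mol, four in five from -4.2 kcal/mol to -2.8 kcal/mol; this step's correction lies inside that range. With only the electronic barrier of a further step in hand: take off 3.4 kcal/mol, keep 0.8 kcal/mol as margin; at least four of five counted steps lay inside. What the median correction gives here, 73.0 kcal/mol, misses the computed 73.3 kcal/mol by 0.3 kcal/mol: inside the margin.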